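Start with the drawing: `Cc1c(c(C)on1)/C=C/C(=O)/[CH:3]=[CH:2]/c1c(C)onc1C.[CH:4]1=[CH:7][CH:9]=[CH:6]C1.c1ccc(Nc2c(c(c2=O)=O)Nc2ccccc2)cc1>>o1nc(c([C@@H:2]2[C@H:6]3[CH:9]=[CH:7][C@H:4](C3)[C@H:3]2C(=O)/C=C/c2c(C)onc2C)c1C)C.c1c(Nc2c(c(c2Nc2ccccc2)=O)=O)cccc1`. On the left, the ketone carries an alkene arm on each side, and each arm ends in a dimethylisoxazole ring. C3 stands next to the carbonyl carbon, and C2 bears one of the two rings. In the cyclopentadiene, C6 and C9 share a double bond, as do C7 and C4. On the right, C2-C6 and C3-C4 are new bonds. C2-C3, C6-C9 and C7-C4 each drop to a single bond, and C9-C7 becomes double. The other alkene arm and the diphenylsquaramide are drawn the same on both sides.

The drawing shows a Diels-Alder reaction of an unsaturated carbonyl compound with a squaramide beside it.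

The forecaster had the drawings, the changing bonds, the method and the questions, and no number. The forecaster reasoned that the diphenylsquaramide would bind the ketone oxygen through its two nitrogen-hydrogen groups and give moderate activation in the gas phase. The forecaster judged the dienophile to be not especially reactive. The ring on C2 should hinder the approaching diene with its methyl groups, and forming the new bonds should cost the conjugation through the ketone. The forecaster concluded that these features would raise the barrier and that binding at the oxygen would offset part of the increase. For the new bonds, the forecaster expected C2 to be the electrophilic end of the enone, which should make C2-C6 the shorter bond at the transition state. C3, stabilised by the carbonyl, should leave C3-C4 considerably longer. The forecaster thought that binding at the ketone would increase this imbalance. It also reasoned that the ring on C2 would restrain the shortening of C2-C6 somewhat.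

Now for the calculation. The neural network potential OrbMol v2 gave both geometries and energies. The potential mimics ωB97M-V with def2-TZVPD. Geometries and energies both carry a correction from a small network taught on like steps at the potential's target DFT level. Counting starts at the reactant-side minimum, with gas-phase electronic energy; at the reactant end the molecules form a single complex.

How high is the step? The calculation arrives at a barrier of 22.5 kcal/mol. The blind guess of 17.0 kcal/mol for the barrier proved 5.5 kcal/mol too low. For the step as a whole, the computed figure is a reaction energy of -13.7 kcal/mol from the first minimum to the last, the products staying together as one complex. Only one starting conformer and arrangement of the partners was followed.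

Next, the bonds themselves. Bond orders are of Wiberg's kind, taken from GFN2-xTB. The saddle point has C2-C6 with a bond order of 0.44 at the saddle and C3-C4 with a bond order of 0.21. In the old alkene of the substrate, it has C2-C3 with a bond order of 1.36. Around the diene carbons, the same structure shows C6-C9 with a bond order of 1.39, C9-C7 with a bond order of 1.40 and C7-C4 with a bond order of 1.51.

As for distances, the optimised product has C2-C6 at 1.57 Å in the path's last minimum and C3-C4 at 1.57 Å at the end of the path. The saddle point has C2-C6 of length 2.01 Å. The forecast of 2.10 Å for C2-C6 ended up 0.09 Å too long. The other new bond appears there as C3-C4 at 2.43 Å in the transition structure. The guess of 2.60 Å for C3-C4 lay 0.17 Å too long. The drawing leaves out a hydrogen bond from a hydrogen on nitrogen of the diphenylsquaramide to a carbonyl oxygen (two bonds from C3), present at all three points. A hydrogen bond that is not drawn joins another hydrogen on nitrogen of the diphenylsquaramide to a carbonyl oxygen (two bonds from C3) at all three points. The carbonyl group on the alkene lies under the diene (endo), and the other approach is not told here.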